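Both reactants carry the same reacting core. In `C=N/[N:1]=[CH:2]\[C-:3]=[NH2+:7]` and in `N/[N:1]=[CH:2]\[C-:3]=[NH2+:7]` the hydrogen H2 sits on C2, C2 is doubly bonded to N1, and C2 is bonded to the formally anionic carbon C3, which bears the cationic nitrogen N7. The products are `C=N[NH:1][C:2]#[C:3][NH2:7]` and `N[NH:1][C:2]#[C:3][NH2:7]`. Set side by side, reactant and product show that C2-H2 breaks and N1-H2 forms, and the three atoms N1, C2 and H2 make up the ring of the transition state. In the drawn product N1 and C2 share a single bond, C2 and C3 a triple bond, the C3-N7 double bond has become single, and the formal charges are gone. The one change lies in the group on N1, an atom that gains a bond: a methylideneamino group in one member, an amino group in the other.

The forecaster reasoned that the negative charge on the anionic carbon would spread toward the accepting nitrogen. It reasoned that the outer double bond of the methylideneamino group would carry this spreading one step further, and that this should stabilise the reactant. The forecaster thought that the same sharing would leave the nitrogen a poorer acceptor for the hydrogen. The product was expected to profit little from the extended conjugation, and the transition state was expected to inherit only part of the reactant's extra stabilisation. The amino group was pictured by the forecaster as a plain donor that should make the nitrogen take up the hydrogen more readily. The amino member was expected to have the lower barrier, and the gap was expected to be limited, since the forecaster thought the hydrogen shift itself would govern the height.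

On the convention of the energies: barriers are counted from the reactant as the data set optimised it on its own; unless something else is named they are given in electronic energy, in the gas phase, at B3LYP-D3/TZVP. The energies are the RGD1 data set's own, at B3LYP-D3/TZVP; the set assigned each saddle point to its reaction with a trained classifier and reports no path followed from any of them at a DFT level; bond orders and charges are ours, at B3LYP-D3(BJ)/def2-SVP on the data set's geometries. For the two barriers the calculation gives that the barrier in electronic energy at B3LYP-D3/TZVP in the gas phase (above the reactant as the data set optimised it on its own) of the methylideneamino member lies 5.1 kcal/mol below that of the amino member. On which barrier lies below the other: the blind forecast that the amino member would have the lower barrier does not hold: the barrier in electronic energy at B3LYP-D3/TZVP in the gas phase (above the reactant as the data set optimised it on its own) for the amino member, 62.7 kcal/mol, is higher than that for the methylideneamino member, 57.6 kcal/mol. On the size of the gap: the blind forecast of 2.5 kcal/mol for the gap by which the amino member would lie below the other, both barriers taken in electronic energy at B3LYP-D3/TZVP in the gas phase (above the reactant as the data set optimised it on its own), came out 7.6 kcal/mol too large.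

The two transition states come next, and here the charges are IAO charges and the bond orders are of Wiberg's kind, in the IAO basis, at B3LYP-D3(BJ)/def2-SVP on the data set's geometries. As to position, the transition state is central in both members. For the forming and breaking bonds, the two members are about the same in the mean share of their change in bond order that the two forming and breaking bonds have made, the charge on H2 and the synchronicity, all at the transition state. The varied group stands on N1. For that atom the calculation gives that the charge on N1 at the transition state of the amino member, -0.19 e, is more positive than that at the transition state of the methylideneamino member, -0.26 e. Its neighbour in the ring is C2, and there the charge on C2 at the transition state of the methylideneamino member, -0.12 e, is more positive than that at the transition state of the amino member, -0.16 e. For the two sides of the step the calculation gives that the reaction energy in electronic energy at B3LYP-D3/TZVP in the gas phase (between the molecules of the two sides, each as the data set optimised it on its own) for the amino member, 7.5 kcal/mol, is higher than that for the methylideneamino member, -7.6 kcal/mol. At this level, the forecaster's guess that the methylideneamino group would stabilise the reactant but do little for the product does not hold.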